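Which bonds does the step `F[C:5]([CH:9]=[C:6]=[O:8])=[O:2].C[C:3]#[C:10]C>>C[c:3]1[o:2][c:5](F)[cH:9][c:6](=[O:8])[c:10]1C` make and change, and between which labelled atoms?

In `F[C:5]([CH:9]=[C:6]=[O:8])=[O:2]`, fluorine and the carbonyl oxygen O2 sit on C5, C9 bears one hydrogen and links C5 to the ketene carbon C6, and C6 carries O8; in `C[C:3]#[C:10]C`, each of the two alkyne carbons C3 and C10 bears a methyl group. The product is `C[c:3]1[o:2][c:5](F)[cH:9][c:6](=[O:8])[c:10]1C`.

As drawn, from left to right, this step is a [4+2] cycloaddition of an alpha-oxoketene with an alkyne to a 4H-pyran-4-one.

The alkyne meets the alpha-oxoketene at its two ends, O2 and C6. Two bonds form: O2-C3 and C6-C10. They close a six-membered ring of five carbons and one oxygen, running O2, C3, C10, C6, C9, C5 and back to O2. No bond breaks, and no atom leaves its partner. With the ring of the product drawn in localised bonds, O2-C5 drops to a single bond, C5-C9 rises to a double bond, and C9-C6 drops to a single bond. C3-C10, triple in the alkyne, is a double bond in the ring. C6, which has two double bonds in the ketene, ends with one, to O8, and with single bonds to C9 and C10.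

Both levels are run on one set of geometries, from B3LYP-D3(BJ)/def2-SVP; reaction energies are differences between the separate, relaxed molecules of the two sides; all energies are electronic energies in the gas phase. This step's reaction energy reads -47.4 kcal/mol at B3LYP-D3(BJ)/def2-SVP and -42.6 kcal/mol at ωB97M-V/def2-TZVP: the reaction energy shifts by +4.8 kcal/mol. Within the class, over 277 counted steps, the median shift is +6.0 kcal/mol and eight of ten fall between +4.5 kcal/mol and +7.2 kcal/mol; this step is among those counted and lies inside that span. Given a further step of the class, the estimate of the reaction energy at ωB97M-V/def2-TZVP is the value at B3LYP-D3(BJ)/def2-SVP plus 6.0 kcal/mol, with a margin of 1.5 kcal/mol, as far as that span reaches from the median; the margin is on the shift between the two levels alone, not on how accurate either level is. For this step the rule yields -47.4 kcal/mol plus 6.0 kcal/mol, that is -41.4 kcal/mol; the value computed at ωB97M-V/def2-TZVP is -42.6 kcal/mol; the difference, 1.2 kcal/mol, is inside the margin.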